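As drawn, `C[S@@:6](=[O:2])[S:3][CH2:1]c1cccc(Cl)c1>>C[S:6][OH:2].Clc1cccc([CH:1]=[S:3])c1` places a methyl group and a doubly bonded oxygen, O2, on the sulfur S6, and a meta-chlorophenyl ring and two hydrogens, one of them H1, on the carbon C1. The step drawn here, read from left to right, is a syn elimination of a thiosulfinate over five centres, giving a thiocarbonyl compound and a sulfenic acid. The reactant `C[S@@:6](=[O:2])[S:3][CH2:1]c1cccc(Cl)c1` is a single molecule in which the sulfur S3 links S6 to C1, and S6 is drawn with a defined configuration. The hydrogen H1 stands on the carbon bonded to S3, and the oxygen O2 that receives it stands on the sulfur bonded to S3. The product side holds two molecules. One is the sulfenic acid `C[S:6][OH:2]`, which contains S6, O2 and H1, with no configuration drawn at S6. The other is the thiocarbonyl compound `Clc1cccc([CH:1]=[S:3])c1`, which contains C1, S3 and the chlorinated ring. One bond is new: H1-O2 forms, giving the acid its hydroxyl group. Two bonds are gone. H1-C1 breaks, leaving one hydrogen on C1, and S3-S6 breaks, separating the two product molecules. Two further bonds differ between the drawn sides: C1-S3 rises to a double bond, and S6-O2 drops to a single bond. At the transition state the reacting atoms H1, C1, S3, S6 and O2 form a ring of five atoms. A single level serves throughout, B3LYP-D3(BJ)/def2-SVP in the gas phase, for geometries and harmonic frequencies too; in this class one molecule becomes two; both reaction energies are differences between the separate, relaxed molecules of the two sides, product side less reactant side; free energies are for ideal gases at 298.15 K, each species at 1 atm. For this step the calculation gives a reaction energy of 13.6 kcal/mol in electronic energy and of -0.8 kcal/mol in free energy: its correction is -14.4 kcal/mol. -12.7 kcal/mol is the entropy term by itself: splitting one molecule into two trades vibration for translation and rotation; the rest of the correction, -1.7 kcal/mol, is zero-point energy and thermal enthalpy. Class aside, over 8,144 computed steps in which one molecule becomes two, none larger than 24 non-hydrogen atoms, -15.1 kcal/mol is the median correction, and from -17.1 kcal/mol to -13.3 kcal/mol lie four in five; a step of an unknown class can go by this: take 15.1 kcal/mol off its electronic reaction energy, give or take 2.0 kcal/mol. That margin comes from the steps counted, most of which lose a small molecule, and does not hold for every class: many steps that split a molecule take off about 18 kcal/mol. For the 83 steps counted in this class alone the correction has a median of -14.2 kcal/mol and spans -15.4 kcal/mol to -13.5 kcal/mol in four cases of five; this step lies inside that range. On a further step of the class the estimate of the reaction energy in free energy is its electronic reaction energy less 14.2 kcal/mol, give or take 1.2 kcal/mol, that range's farthest reach from its median; the margins told here describe the correction's spread, not the reaction energy's accuracy. On this step the coarser rule gives -1.5 kcal/mol against -0.8 kcal/mol computed: 0.7 kcal/mol apart, inside the coarser rule's margin of 2.0 kcal/mol. With the class's median instead, 13.6 kcal/mol less 14.2 kcal/mol makes -0.6 kcal/mol, 0.2 kcal/mol away from the computed -0.8 kcal/mol, inside the class's margin of 1.2 kcal/mol; the nearer estimate is the class's. The def2-SVP basis is too small for the bonds of oxidised sulfur. This step's electronic reaction energy is better taken from ωB97M-V/def2-TZVP, which on the same geometries gives +19.4 kcal/mol. In free energy that makes +5.0 kcal/mol, which is uphill, not downhill.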